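Note to self, the step as drawn: `CC[C:8]1=[C:2](C(F)(F)F)[C@H:1]2CC[C@@H:5]1[C:6]2=[O:7]>>CC[C:8]1=[CH:5]CC[CH:1]=[C:2]1C(F)(F)F.[C-:6]#[O+:7]`. A trifluoromethyl group sits on C2 and an ethyl group on C8, and these two carbons share the ring's carbon-carbon double bond. Next door are C1, bonded to C2, and C5, bonded to C8; each carries one hydrogen, and a chain of two methylene groups links them. The reacting carbonyl carbon C6 is the one-atom link between C1 and C5, with O7 on it as the ketone oxygen. The reactant is a ketone, and its carbonyl carbon has just those two carbon neighbours. In this one step C1-C6 breaks and C5-C6 breaks, and C6 leaves with O7 as carbon monoxide, drawn with a triple bond between the two atoms. The other product is a diene: C1-C2 rises to a double bond, C8-C5 rises to a double bond, and C2-C8 drops to a single bond. C1 and C5 now each bear a double bond, one hydrogen and one methylene group.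

The numbers of 53 reactions of our own computing, each, as drawn, a cheletropic loss of carbon monoxide from a cyclic ketone to a diene, stand together on a card (a summary in numbers, counted over reactions of one class) of this reaction's class; they all start from a norborn-2-en-7-one with hydrogen or a methoxy, methoxycarbonyl, methyl, phenyl or trifluoromethyl group on a double-bond carbon of the ring; they have 14 to 20 non-hydrogen atoms in all. From member to member of the card the group on the other double-bond carbon changes. A barrier counts from the minimum at the reactant end of the path; all energies are electronic, at ωB97M-V/def2-TZVP//B3LYP-D3(BJ)/def2-SVP in the gas phase. The card's median barrier is 37.9 kcal/mol, and eight of ten of its barriers lie between 36.0 kcal/mol and 39.9 kcal/mol. The card's test on itself: each member is left out in turn and given the median of the others; the mean absolute error is 1.2 kcal/mol, and 81% of the estimates lie within two kcal/mol. This reaction's own estimate, made without it, is 37.9 kcal/mol. The barrier that the calculation finds for this reaction is 38.3 kcal/mol. Against the card's middle eight tenths this barrier lies inside the span. The estimate stands 0.4 kcal/mol too low, which is smaller than the 1.2 kcal/mol that the card errs by on the mean. For the two breaking bonds the card keeps two counts: one of the shorter and one of the longer in each reaction; at the saddle point, eight of ten of the card's reactions show the shorter breaking bond (C1-C6 here) at 2.03 Å to 2.10 Å; estimate 2.07 Å, calculation 2.07 Å; eight of ten of the card's reactions show the longer breaking bond (C5-C6 here) at 2.11 Å to 2.23 Å; estimate 2.14 Å, calculation 2.14 Å.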